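`COC(=O)[CH:5]=[N+:3]=[N-:6].CN(C)[C:4]#[N:1]`

The ring of atoms in which the bonds change runs through C5, N3, N6, N1 and C4, five atoms at the saddle point, and two molecules supply them: `COC(=O)[CH:5]=[N+:3]=[N-:6].CN(C)[C:4]#[N:1]>>COC(=O)[C@H:5]1[N:3]=[N:6][N:1]=[C:4]1N(C)C`. As drawn, from left to right, this step is a 1,3-dipolar cycloaddition of a diazo compound to a nitrile.

The diazo compound brings a chain of three atoms: C5, then N3, then N6. C5 is a carbon bearing one hydrogen and a methyl ester group, and it is drawn with a double bond to N3. N3 carries the formal positive charge, and N6, at the end of the chain, carries the formal negative charge. The nitrile brings its cyano group: C4 is triply bonded to N1, and N1 stands at the end of the molecule. C4 also bears a dimethylamino group. The ester group and the dimethylamino group are drawn the same on both sides of the arrow, and none of their bonds appears among those that change.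

Two bonds form, each joining one end of the chain to one end of the cyano group. C5-C4 forms between the two carbons, and N6-N1 forms between the two end nitrogens. In the same step, C5-N3 drops to a single bond, and C4-N1 drops from a triple bond to a double bond.

The product has a new ring of carbon and nitrogen atoms, closed by those two new bonds. C5 is now a saturated ring carbon, a stereocentre as drawn, and keeps its hydrogen and its ester group. C4 keeps the dimethylamino group and has a double bond to N1. N3 and N6 no longer carry formal charges.

Both barriers count from the separated molecules, at B3LYP-D3(BJ)/def2-SVP in the gas phase, with geometries and harmonic frequencies of that level; in this class two molecules meet at the saddle point. Vibrations keep half a quantum each even at absolute zero: the zero-point energy; its change on the way to the saddle point goes into the barrier. This reaction's barrier: 20.7 kcal/mol in electronic energy, 22.1 kcal/mol with zero-point energy; the correction is +1.4 kcal/mol. Four in five of 47 counted reactions of the class show a correction from +0.9 kcal/mol to +1.8 kcal/mol, median +1.4 kcal/mol. Among these reactions a correction of +1.4 kcal/mol brought the electronic barrier to the one with zero-point energy, within a margin of 0.5 kcal/mol, in at least four cases in five. Here: 22.1 kcal/mol by the sum, 22.1 kcal/mol by the calculation: 0.0 kcal/mol apart, inside the margin.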